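Before trusting any answer, a sceptic asks what exactly is being compared. The same two molecules start both paths: `c1ccc(S/[CH:8]=[CH:3]/[CH:1]=[CH2:9])cc1` and `O=[N+]([O-])[C:2]#[C:4]C(F)(F)F`. In the diene the chain runs C9, C1, C3, C8; C9 is a bare methylene end and C8 carries the sulfur of the phenylthio group. In the alkyne, C2 carries the nitro group, C4 carries the trifluoromethyl group, and a triple bond joins them. Each end of the diene can meet each end of the alkyne, and that gives two ways to close a ring.

The ortho path is drawn as `c1ccc(S/[CH:8]=[CH:3]/[CH:1]=[CH2:9])cc1.O=[N+]([O-])[C:2]#[C:4]C(F)(F)F>>O=[N+]([O-])[C:2]1=[C:4](C(F)(F)F)[CH2:9][CH:1]=[CH:3][C@H:8]1Sc1ccccc1`. Here C9-C4 forms and C8-C2 forms, and the sulfur-bearing carbon ends up bonded to the carbon with the nitro group. The meta path is drawn as `c1ccc(S/[CH:8]=[CH:3]/[CH:1]=[CH2:9])cc1.O=[N+]([O-])[C:2]#[C:4]C(F)(F)F>>O=[N+]([O-])[C:2]1=[C:4](C(F)(F)F)[C@H:8](Sc2ccccc2)[CH:3]=[CH:1][CH2:9]1`. Here C9-C2 forms and C8-C4 forms, and the sulfur-bearing carbon ends up bonded to the carbon with the trifluoromethyl group. Both products are six-membered rings. In each, C1-C3 rises to a double bond, C2-C4 drops from a triple to a double bond, C9-C1 drops to a single bond and C3-C8 drops to a single bond. What differs is the pairing of the ends.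

That leaves three things to find out. How far have the new bonds come at each transition state? How high is each barrier? Does anything in the products or the charges set the two paths apart?

Start with the bonds. Charges are IAO charges and bond orders are Wiberg bond orders in the IAO basis, at B3LYP-D3(BJ)/def2-SVP. On each path the reacting atoms form a ring of six atoms at the transition state. What has happened to the two new bonds on the ortho path? C9-C4 has covered 27% of the way to its product bond order at the ortho transition state, and C8-C2 has covered 6% of the way to its product bond order. The same question goes to the meta path. C9-C2 has covered 27% of the way to its product bond order at the meta transition state, and C8-C4 has covered 13% of the way to its product bond order.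

Now the energies. For all that comes next, here the level is ωB97M-V/def2-TZVP//B3LYP-D3(BJ)/def2-SVP in the gas phase, energies are told in electronic energy and a barrier is measured from the separated molecules, save where something else is named. How high is each barrier? From the meta path to the ortho path the barrier in electronic energy above the separated molecules at ωB97M-V/def2-TZVP//B3LYP-D3(BJ)/def2-SVP in the gas phase goes down by 1.3 kcal/mol, from 8.3 kcal/mol to 7.0 kcal/mol. Of the two paths, which one has the backing of the calculation? The ortho path is favoured over the meta path, of the paths computed.

A careful reader next asks whether the products stand apart in energy. The reaction energy in electronic energy between the separate, relaxed molecules of the two sides at ωB97M-V/def2-TZVP//B3LYP-D3(BJ)/def2-SVP in the gas phase on the meta path, -87.8 kcal/mol, and that on the ortho path, -88.1 kcal/mol, are about the same.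

What about the two transition states themselves? Their place on each path has to be known. The transition state is early in both paths. Which of the two ortho bonds has come further? At the ortho transition state, C9-C4 is further along than C8-C2. The diene ends are the next thing to check, and the two paths are about the same in the charge on C9 and the charge on C8, all at the transition state.

That leaves the atoms of the former triple bond. The calculation has C2 with a charge of 0.01 e at the ortho transition state, beside C4 with a charge of -0.07 e. Next to these stand C2 with a charge of 0.03 e at the meta transition state and C4 with a charge of -0.13 e.

One check remains, and it puts the question of the barriers to the method that produced the geometries. The barrier in electronic energy above the separated molecules at B3LYP-D3(BJ)/def2-SVP in the gas phase on the meta path, 0.9 kcal/mol, is higher than that on the ortho path, -3.0 kcal/mol.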